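`CC(=O)O/[CH:2]=[CH:5]/[CH:3]=[CH2:7].C[C:9](c1ccccc1)=[S:6]>>CC(=O)O[C@H:2]1[CH:5]=[CH:3][CH2:7][C@:9](C)(c2ccccc2)[S:6]1`

`CC(=O)O/[CH:2]=[CH:5]/[CH:3]=[CH2:7].C[C:9](c1ccco1)=[S:6]>>CC(=O)O[C@H:2]1[CH:5]=[CH:3][CH2:7][C@:9](C)(c2ccco2)[S:6]1`

Read from left to right, both reactions drawn here are of one class: each is a hetero-Diels-Alder reaction of a diene with a thiocarbonyl compound.

The diene is identical in both: a four-carbon chain running C2, C5, C3, C7, with double bonds between C2 and C5 and between C3 and C7. C2 carries an acetoxy group through its oxygen, and C7 is the methylene end. The partner also shares its core: C9 is double-bonded to S6 and carries a methyl group. Bond changes are common to both reactions as well. Two new bonds form, C7-C9 and C2-S6, joining the ends of the diene to the carbon and the sulfur of the thiocarbonyl group. No bond breaks as drawn. C9-S6 drops to a single bond, C5-C2 drops to a single bond, C7-C3 drops to a single bond, and C3-C5 rises to a double bond.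

Now the one change: the other substituent on C9. In the phenyl member it is a phenyl ring. In the 2-furyl member it is a furan ring, attached through the ring carbon next to the furan oxygen. Either way the group sits directly on a reacting atom: C9 is one end of the new bond to C7.

Products: the phenyl member gives `CC(=O)O[C@H:2]1[CH:5]=[CH:3][CH2:7][C@:9](C)(c2ccccc2)[S:6]1`, the 2-furyl member gives `CC(=O)O[C@H:2]1[CH:5]=[CH:3][CH2:7][C@:9](C)(c2ccco2)[S:6]1`. Each is a six-membered ring, in ring order C2, C5, C3, C7, C9, S6, with its double bond between C5 and C3. C2 keeps the acetoxy group, and C9 keeps the methyl group and the varied ring.

The two barriers have the same kind of zero: the separated molecules; the geometries come from the gas phase for both media; which barrier is the lower is said only for gaps over 1.0 kcal/mol; the barriers are given in electronic energy, all of them at B3LYP-D3(BJ)/def2-SVP.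

In the gas phase, the phenyl member has a barrier of 6.3 kcal/mol and the 2-furyl member one of 7.5 kcal/mol; the phenyl member's is the lower by 1.2 kcal/mol.

In a conductor-like polarizable continuum model of toluene one finds a barrier of 6.9 kcal/mol for the phenyl member and of 8.8 kcal/mol for the 2-furyl member; the phenyl member's is the lower by 1.9 kcal/mol.

Set against the gas phase, the conductor-like model of toluene moves the phenyl member's barrier by +0.6 kcal/mol and the 2-furyl member's by +1.3 kcal/mol: the gap (the 2-furyl member's barrier less the phenyl member's) goes from +1.2 kcal/mol to +1.9 kcal/mol and so moves by 0.7 kcal/mol.

For the 80 pairs counted in this class, which 107 reactions make up, a barrier's move has a median size of 0.4 kcal/mol, a gap's move one of 0.2 kcal/mol, and eight of ten gaps move by no more than 0.4 kcal/mol; of the 57 pairs with a called gap in the gas phase the order is the same in the conductor-like model of toluene for 57, the other way round for none and too close to call for none; this pair is one of those counted.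

When a further pair of the class is taken up, the estimate of the gap in the conductor-like model of toluene is the gap in the gas phase, to within 0.4 kcal/mol in eight cases of ten; the barriers themselves move at least twice as far: 0.4 kcal/mol in the median against 0.2 kcal/mol; none of these numbers says how accurate the continuum model is.

Worked on this pair: a move of 0.7 kcal/mol, beyond the allowance of 0.4 kcal/mol; the pair's order holds: the phenyl member has the lower barrier in the gas phase and in the conductor-like model of toluene.

How often such an estimate holds was counted on some computed cases of the class; for further cases it may hold less often.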